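The reactant `[NH:1]=[C:2]=[CH:5][C:3]([NH2:6])=[O:9]` is a chain of three carbons. C3 carries the carbonyl oxygen O9 and the amino group N6. C5 bears one hydrogen and sits between C3 and C2. C2 is the middle atom of a cumulated unit that ends in the imine nitrogen N1. In the product `[H]/[N:1]=[C:2](\[NH2:6])[CH:5]=[C:3]=[O:9]` the amino group stands on C2, and the cumulated unit runs from C5 through C3 to O9. Two bonds change as drawn: N6-C2 forms and C3-N6 breaks. The atoms N6, C2, C5 and C3 make up the four-membered ring of the transition state, so the step is a shift of the amino group across C5.

From the structures the forecaster reasoned that the lone pair of N6 would attack C2. It reasoned that the old link of N6 to the carbonyl carbon would weaken only once the ring had closed, since O9 could take up the electron density set free. The forecaster therefore expected the new bond to change before the old one. It pictured attack and ring opening as distinct events that would pass through one saddle point, so that the path should show two stages with no intermediate between them. The forecaster thought that the two ends of the reaction would lie close in energy, and it therefore expected a central transition state. The forecaster also expected the four-membered arrangement and the lost conjugation of the amide to be costly, offset only in part by the readiness of C2 to accept the attack.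

Two conventions come before the numbers. On energies, unless something else is named, an energy here is an electronic energy at B3LYP-D3(BJ)/def2-SVP in the gas phase, and a barrier is counted from the minimum at the reactant end of the path. On bonds, by bond order is meant the Wiberg bond order in the IAO basis.

The path is now followed from the reactant end, with attention on the distance between N6 and C2 and on the bond that holds N6 to C3. On the way up, the calculation gives this: at 25% of the stretch of the path in which the bonds change the electronic energy at B3LYP-D3(BJ)/def2-SVP in the gas phase is 21.6 kcal/mol above the minimum at the reactant end of the path, with N6-C2 at 2.19 Å (bond order 0.17), C3-N6 at 1.48 Å (0.91). What stands at the top? For the climb itself the calculation gives a barrier of 27.5 kcal/mol in electronic energy above the minimum at the reactant end of the path at B3LYP-D3(BJ)/def2-SVP in the gas phase. A single-point energy on the same geometries gives a barrier of 29.5 kcal/mol in electronic energy above the minimum at the reactant end of the path at ωB97M-V/def2-TZVP//B3LYP-D3(BJ)/def2-SVP in the gas phase. On the height, the blind forecast of 37.0 kcal/mol for the barrier in electronic energy above the minimum at the reactant end of the path at B3LYP-D3(BJ)/def2-SVP in the gas phase came out 9.5 kcal/mol too high.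

Where on the path does this top lie? By the calculation, the transition state lies at 37% of the stretch of the path in which the bonds change. On its position, the blind forecast that the transition state would be central does not hold: judged by how far the bond changes have come, the transition state is early.

Beyond the saddle point the same two distances remain the things to watch, now with the ring closed on both sides of N6. There, at 50% of the stretch of the path in which the bonds change the electronic energy at B3LYP-D3(BJ)/def2-SVP in the gas phase is 23.0 kcal/mol above the minimum at the reactant end of the path, with N6-C2 at 1.60 Å (bond order 0.79), C3-N6 at 1.68 Å (0.63).

Do the two bonds change one after the other? The calculation locates the midpoint of each change: N6-C2 reaches half of its change at 41% of the stretch of the path in which the bonds change, and C3-N6 reaches half of its change at 52% of that stretch. On the sequence, the blind forecast that N6-C2 would change before C3-N6 along the path has the numbers leaning its way: they put N6-C2 ahead, though not by enough on every measure for a firm call. On the form of the path as a whole, the forecast that the path would run in two stages holds: the path runs in two stages through a single transition state, with no minimum between them.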